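How high is the barrier of the step `C[C:8](C#N)=[N+:3]=[N-:5].C1CC[C:1](=[S:4])CC1>>C[C@@:8]1(C#N)[N:3]=[N:5][C:1]2(CCCCC2)[S:4]1`, and what can I carry from it to a further step like it?

Two bonds have to be made, C8-S4 and N5-C1, and each of the drawn double bonds C8-N3 and S4-C1 drops to a single bond. The step drawn here, read from left to right, is a 1,3-dipolar cycloaddition of a diazo compound to a thiocarbonyl group.

Take the molecules one at a time. The diazo compound holds a chain of three atoms, C8, N3 and N5, with a positive formal charge on the middle atom N3 and a negative formal charge on the terminal atom N5. C8, the carbon end of that chain, carries a methyl group and a cyano group. Its partner is cyclohexanethione, a six-membered carbon ring in which C1 holds S4 through a double bond. C1 has two ring methylene groups as its other neighbours, and S4 is bonded to nothing else.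

In the product a new ring runs through C8, N3, N5, C1 and S4, and both formal charges are gone. C8 bears the methyl group, the cyano group, N3 and S4, and is a stereocentre. C1 bears S4 and N5 beside its two ring methylene groups, and is the spiro atom shared by the two rings.

Both barriers count from the separated molecules, at B3LYP-D3(BJ)/def2-SVP, with geometries and harmonic frequencies of that level, as ideal gases at 298.15 K and 1 atm each; in this class two molecules meet at the saddle point. Three terms lead from the electronic barrier to the free energy of activation: zero-point energy, thermal enthalpy, and minus the temperature times the entropy, each as a change. In free energy the barrier of this step reads 18.2 kcal/mol, in electronic energy 3.7 kcal/mol: they differ by the correction, +14.5 kcal/mol. The entropy term alone comes to +14.1 kcal/mol: at the saddle point two molecules move as one unit, and free motion has turned into vibration. Among 44 steps of this class the correction runs from +13.7 kcal/mol to +14.9 kcal/mol in four cases of five, with +14.4 kcal/mol as its median; the step told here lies inside that range. With only the electronic barrier of a further step in hand: add 14.4 kcal/mol, keep 0.7 kcal/mol as margin; at least four of five counted steps lay inside. Applied here the rule yields 18.1 kcal/mol, the calculation 18.2 kcal/mol; that leaves 0.1 kcal/mol, which is inside the margin.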